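Start with the groups, as they stand in the drawing: `CC(=O)O[C:8]([CH2:3][CH2:9][CH:1]=[CH2:4])=[CH2:6]>>CC(=O)O[C:8](=[CH2:3])[CH2:6][CH2:4][CH:1]=[CH2:9]`. One substituent sits on the reacting atoms, an acetoxy group, attached to C8 through its single-bonded oxygen. That oxygen carries an acetyl group, a carbonyl carbon with a methyl on it, and neither the carbonyl nor the methyl belongs to the reacting atoms. C8 carries no hydrogen: it is bonded to that oxygen, to C3 and to C6. Everything else on the reacting atoms is hydrogen. C6 and C4 are methylene ends of the two alkene units, C1 holds one hydrogen, and C3 and C9 are the methylene groups linking those units. Written plain, the reactant is `C=CCCC(=C)OC(C)=O` and the product is `C=CCCC(=C)OC(C)=O`, the same string on both sides: a diene with an acetoxy group on an inner alkene carbon.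

As drawn, from left to right, this step is a Cope rearrangement.

Now the reactant, atom by atom. C6 is double-bonded to C8, C8 is single-bonded to C3, C3 to C9, C9 to C1, and C1 is double-bonded to C4. The outer ends of this chain, C6 and C4, are the atoms that meet. C4-C6 forms as the new bond. C9-C3 breaks. Four further bonds change order in the same step: C1-C9 rises to a double bond, C3-C8 rises to a double bond, C4-C1 drops to a single bond, and C8-C6 drops to a single bond.

In the product, C8 has its acetoxy group, a double bond to C3 and a single bond to C6, and the chain runs on from C6 through C4 to C1, ending in the double bond to C9. C6 and C4 have gone from alkene ends to methylene groups of the link; C3 and C9 have gone the other way. No bond to the acetoxy oxygen changes in the drawing. At the saddle point, C4, C1, C9, C3, C8 and C6 make a ring of six atoms, in a boat shape. C8 in that ring bears the acetoxy group, and C1 bears a hydrogen.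

Energies are electronic, at B3LYP-D3(BJ)/def2-SVP in the gas phase, counted from the minimum at the reactant end of the path; how far a bond has come means the share made of its change in Wiberg bond order between the path's two ends. 38.2 kcal/mol is the barrier, -0.8 kcal/mol the reaction energy. At the saddle point C4-C6 measures 2.15 Å (bond order 0.44) and C9-C3 measures 2.13 Å (bond order 0.45). 50%: so far, on the mean, the two forming and breaking bonds have come at the saddle point; over 509 steps of the class, computed alike, the median is 49%, and the middle eight tenths run from 47% to 53%: this step lies inside that span. Halved at the median of their reaction energies, -2.0 kcal/mol, these steps show a median of 48% at the saddle points of the half with the lower reaction energies and of 50% in the other half: in this class the bonds have come less far at the saddle points of the steps with the lower reaction energies; this step is of the half with the higher reaction energies. Three classes, computed alike and ordered by their median reaction energies, each with that median and, behind it, the median of how far the bonds have come at its saddle points: 120 steps of the kind a 1,3-dipolar cycloaddition of an azomethine imine to an alkene: -37.5 kcal/mol, 31%; 251 steps of the kind a [2+2] cycloaddition of two ketenes to a 4-alkylidene beta-lactone (the diketene type): -30.8 kcal/mol, 33%; this step's own class, 509 steps: -2.0 kcal/mol, 49%. A next step of this step's class has 4 points to allow for around the class's median: eight of ten or more of its steps keep within that; less far the lower that next step's reaction energy.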